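The bonds to be made and broken are named here by the atom labels of the drawn reaction: `C[C:3]1(C)[CH:8]=[CH:9][CH:5]=[C:4](c2cccnc2)[S:2]1>>C[C:3](C)=[CH:8]/[CH:9]=[CH:5]\[C:4](c1cccnc1)=[S:2]`. The step drawn here, read from left to right, is a six-electron ring opening of a 2H-thiopyran, in which the bond from sulfur to the saturated ring carbon breaks, to an open-chain thiocarbonyl compound with a cis middle double bond. On the reactant side, S2 is bonded to C3 and to C4 in a six-membered ring that runs on through C8, C9 and C5, with its two double bonds at C8-C9 and C5-C4. C3 carries two methyl groups and no hydrogen, while C8, C9 and C5 carry one hydrogen each. C4 carries a pyridine ring, joined through the ring carbon meta to its nitrogen. On the product side, the same atoms make up an open chain of six, with S2 at one end, bonded to C4 alone, and C3 with its two methyl groups at the other. C4 is there a thiocarbonyl carbon, bonded to S2, C5 and the pyridine ring. S2-C3 is lost, and the chain has no link between atoms that stood apart in the reactant. S2-C4 rises to a double bond. C3-C8 rises to a double bond, and so does C9-C5. C8-C9 drops to a single bond, as does C5-C4. A reaction energy is the difference between the reactant and the product, each at its lowest located minimum; electronic energies in the gas phase are used throughout; only the level of the energy changes: the geometries are those of B3LYP-D3(BJ)/def2-SVP. At M06-2X/def2-TZVP this step's reaction energy is 18.6 kcal/mol; at ωB97M-V/def2-TZVP it is 20.1 kcal/mol; that is a shift of +1.5 kcal/mol. Over 290 counted steps of this class, the median shift is +1.4 kcal/mol and eight of ten fall between +0.8 kcal/mol and +1.7 kcal/mol; this step is among those counted and lies inside that span. Given a further step of the class, the reaction energy at ωB97M-V/def2-TZVP is estimated as the one at M06-2X/def2-TZVP plus 1.4 kcal/mol, usually to within 0.6 kcal/mol, that span's farthest reach from its median; such a margin covers the move from one level to the other and says nothing of the error left at the second. This step by the rule: 18.6 kcal/mol plus 1.4 kcal/mol comes to 20.0 kcal/mol, where ωB97M-V/def2-TZVP gives 20.1 kcal/mol; 0.1 kcal/mol apart, inside the margin.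

How often such an estimate holds was counted on some computed cases of the class; for further cases it may hold less often.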